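`C/[C:4](C1OCCO1)=[S+:7]\[O-:3].FC(F)(F)[C:8]#[CH:2]`

How high is the barrier of this cycloaddition across four members that differ only in the group on C4, and which other quantity changes with it from member to member?

The ring in which the bonds change has five atoms: C4, S7, O3, C8 and C2. Three of them, C4, S7 and O3, belong to the sulfur compound. The other two, C8 and C2, are the carbons of the triple bond in `[CH:2]#[C:8]C(F)(F)F`, where C8 carries the trifluoromethyl group and C2 carries a hydrogen. The labelled reaction of one member is `C/[C:4](C1OCCO1)=[S+:7]\[O-:3].FC(F)(F)[C:8]#[CH:2]>>C[C@@:4]1(C2OCCO2)[S:7][O:3][C:8](C(F)(F)F)=[CH:2]1`. Two new bonds close the ring: C4-C2 forms at one side and O3-C8 forms at the other. C4-S7 drops to a single bond, and C2-C8 drops to a double bond. S7 is drawn with a positive charge and O3 with a negative one in the reactant, and both are neutral as drawn in the product.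

What differs sits directly on C4, a reacting atom. In every member C4 carries a methyl group, and its second group is the one that varies. The four sulfur compounds are `C/[C:4](=[S+:7]\[O-:3])C1OCCO1`, `COC/[C:4](C)=[S+:7]/[O-:3]` with the methoxymethyl group, `CC/[C:4](C)=[S+:7]/[O-:3]` with the ethyl group and `C/[C:4](CC#N)=[S+:7]\[O-:3]` with the cyanomethyl group. The ring at the transition state has five atoms in all four members, and the same atoms take up the new bonds. The groups themselves divide by the atom attached to C4. Methoxymethyl, ethyl and cyanomethyl all reach C4 through a methylene carbon, and behind that carbon stands an oxygen, a methyl carbon or the cyano carbon. In `C/C(=[S+]\[O-])C1OCCO1` the attached carbon of the varied group is itself a ring atom and bears two oxygens.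

How high are the barriers? Here unless something else is named, an energy here is an electronic energy at ωB97M-V/def2-TZVP on geometries from B3LYP-D3(BJ)/def2-SVP in the gas phase, and a barrier is counted from the separated molecules. For one pair of members, the barrier in electronic energy above the separated molecules at ωB97M-V/def2-TZVP//B3LYP-D3(BJ)/def2-SVP in the gas phase for the methoxymethyl member, 21.8 kcal/mol, is higher than that for the 1,3-dioxolan-2-yl member, 20.6 kcal/mol. For the other pair, the barrier in electronic energy above the separated molecules at ωB97M-V/def2-TZVP//B3LYP-D3(BJ)/def2-SVP in the gas phase for the ethyl member, 21.5 kcal/mol, and that for the cyanomethyl member, 21.9 kcal/mol, are about the same. Across all four, the calculation finds a range of 1.3 kcal/mol between the lowest and the highest value of the barrier in electronic energy above the separated molecules at ωB97M-V/def2-TZVP//B3LYP-D3(BJ)/def2-SVP in the gas phase in the series.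

Does the reaction energy change from member to member as well? Ring closure gives a reaction energy for the 1,3-dioxolan-2-yl member of -56.9 kcal/mol in electronic energy between the separate, relaxed molecules of the two sides at ωB97M-V/def2-TZVP//B3LYP-D3(BJ)/def2-SVP in the gas phase. Next comes a reaction energy for the methoxymethyl member of -54.1 kcal/mol in electronic energy between the separate, relaxed molecules of the two sides at ωB97M-V/def2-TZVP//B3LYP-D3(BJ)/def2-SVP in the gas phase. Then there is a reaction energy for the ethyl member of -53.2 kcal/mol in electronic energy between the separate, relaxed molecules of the two sides at ωB97M-V/def2-TZVP//B3LYP-D3(BJ)/def2-SVP in the gas phase. The remaining value is a reaction energy for the cyanomethyl member of -54.3 kcal/mol in electronic energy between the separate, relaxed molecules of the two sides at ωB97M-V/def2-TZVP//B3LYP-D3(BJ)/def2-SVP in the gas phase.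

How far have the bonds come at the saddle point? Charges are IAO charges and bond orders are Wiberg bond orders in the IAO basis, at B3LYP-D3(BJ)/def2-SVP. The transition state is early in all four members. The new bond at C4 stands next to the varied group. Its length is the next quantity to ask about. In rising order of the length of C4-C2 at the transition state: the 1,3-dioxolan-2-yl member, 2.21 Å; the cyanomethyl member, 2.25 Å, and the ethyl member, 2.25 Å, and the methoxymethyl member, 2.26 Å, about the same.

And O3-C8, at the other side of the ring? The optimised structures have O3-C8 measuring 2.12 Å at the transition state of the 1,3-dioxolan-2-yl member and O3-C8 measuring 2.12 Å at the transition state of the methoxymethyl member. Beside these stand O3-C8 measuring 2.11 Å at the transition state of the ethyl member and O3-C8 measuring 2.11 Å at the transition state of the cyanomethyl member.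

The final quantity is the charge on the atom that bears the varied group. The saddle points show C4 with a charge of -0.13 e at the transition state of the 1,3-dioxolan-2-yl member and C4 with a charge of -0.12 e at the transition state of the methoxymethyl member. Beside them stand C4 with a charge of -0.09 e at the transition state of the ethyl member and C4 with a charge of -0.10 e at the transition state of the cyanomethyl member.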